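`O=c1o[cH:7][cH:5][cH:2][c:4]1C(F)(F)F.c1ccc([C:3]#[CH:1])nc1>>O=C1O[C@H:7]2[CH:5]=[CH:2][C@:4]1(C(F)(F)F)[CH:1]=[C:3]2c1ccccn1`

`O=c1o[cH:7][cH:5][cH:2][c:4]1Cl.c1ccc([C:3]#[CH:1])nc1>>O=C1O[C@H:7]2[CH:5]=[CH:2][C@:4]1(Cl)[CH:1]=[C:3]2c1ccccn1`

One class holds both reactions shown: taken from left to right as drawn, either one is a Diels-Alder reaction of a 2-pyrone with an alkyne.

Same in the trifluoromethyl member and the chloro member: the alkyne on the left-hand side, with a pyridine ring on C3 and a hydrogen on C1, and the pyrone ring it meets, with C4, C2, C5 and C7 in a row and C7 bonded to the ring oxygen. Each left-hand side holds two separate molecules; each right-hand side holds one, a bicycle in which a six-membered carbon ring is bridged by the lactone unit. Two bonds stand on the right that the left lacks: C4-C1 forms and C7-C3 forms. Nothing drawn on the left breaks; the other changes are changes of bond order. C4-C2 drops to a single bond, C5-C7 drops to a single bond, and C2-C5 rises to a double bond. C1-C3, drawn triple on the left, is drawn double on the right. The one group that differs is the substituent on C4: trifluoromethyl in the trifluoromethyl member, chlorine in the chloro member. On both sides of both reactions it stands directly on C4, an atom whose bonds change. On the left C4 is a ring carbon next to the carbonyl carbon; on the right it is a bridgehead bonded to C1, C2, the carbonyl carbon and the group. C7, the other bridgehead, is further off, across the ring.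

Which member has the lower, that is the more negative, reaction energy is said only for differences above 1.0 kcal/mol; the reaction energies compared are electronic ones, from the single level B3LYP-D3(BJ)/def2-SVP; for both members the reaction energy is taken between the separate, relaxed molecules of the two sides, right-hand side less left-hand side; structures are not part of the comparison: reactants and products are the gas-phase ones in both media.

In the gas phase, -42.7 kcal/mol is computed as the reaction energy of the trifluoromethyl member, -40.7 kcal/mol as that of the chloro member: a difference of 2.0 kcal/mol, and the trifluoromethyl member lies lower.

Taken in a conductor-like polarizable continuum model of toluene, the reaction energy is -40.6 kcal/mol in the trifluoromethyl member's case and -39.0 kcal/mol in the chloro member's; the two differ by 1.6 kcal/mol, with the trifluoromethyl member the lower.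

On paper, the chloro member's reaction forwards and the trifluoromethyl member's backwards add up to an exchange, whose energy is the chloro member's reaction energy less the trifluoromethyl member's.

Between the gas phase and the conductor-like model of toluene the shifts in reaction energy are +2.1 kcal/mol for the trifluoromethyl member, +1.7 kcal/mol for the chloro member; with its sign, the difference is +2.0 kcal/mol before and +1.6 kcal/mol after the change, 0.4 kcal/mol apart.

For 533 pairs from 315 reactions of the class, signs aside, the median is 1.1 kcal/mol for a reaction energy's shift and 0.3 kcal/mol for a difference's change, and 0.5 kcal/mol bounds the change in eight pairs out of ten; ranking is possible in the gas phase for 414 pairs: in the conductor-like model of toluene the ranking comes out the same in 395, opposite in none, too close to call in 19; this pair is part of that count.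

Looking ahead to the next pair of this class, take the difference as it stands in the gas phase and use that value in the conductor-like model of toluene: eight pairs out of ten stay within 0.5 kcal/mol; of the 414 ranked pairs the ranking survives in 395; single reaction energies are shifted at least twice as much, 1.1 kcal/mol against 0.3 kcal/mol in the median; what is measured is the change of medium, not the error of the continuum model.

In this pair the difference changes by 0.4 kcal/mol, within the rule's 0.5 kcal/mol; the trifluoromethyl member stays the lower member, in the gas phase and in the conductor-like model of toluene.

How often such an estimate holds was counted on some computed cases of the class; for further cases it may hold less often.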